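A: In `C[N+:7](=[CH2:5])[N-:6]C(=O)C(F)(F)F.Brc1ccc([C:3]#[CH:8])cc1>>C[N:7]1[CH2:5][C:3](c2ccc(Br)cc2)=[CH:8][N:6]1C(=O)C(F)(F)F`, which bonds have to change, and what is each molecule on the two sides?

B: Two bonds have to be made, C5-C3 and N6-C8, and no atom leaves its partner. As drawn, from left to right, this step is a 1,3-dipolar cycloaddition of an azomethine imine to an alkyne. Take the left side of the arrow. There stands `[CH2:5]=[N+:7](C)[N-:6]C(=O)C(F)(F)F`, the azomethine imine. Its N7 carries the formal positive charge, a methyl group and a double bond to C5, the methylene end of the molecule. N7 is joined to N6, which carries the formal negative charge and bears the trifluoroacetyl group. Its partner, `[CH:8]#[C:3]c1ccc(Br)cc1`, is a terminal alkyne. The triple bond of this molecule joins C3 and C8. C8 holds one hydrogen, and C3 holds a phenyl ring with a bromine para to the point of attachment.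

Now the right side, which is one molecule, `C[N:7]1[CH2:5][C:3](c2ccc(Br)cc2)=[CH:8][N:6]1C(=O)C(F)(F)F`. It contains a five-membered ring. Going round that ring, the atoms are N7, C5, C3, C8 and N6, and N6 is bonded back to N7. C5-N7 drops to a single bond. C3-C8, triple on the left, is the double bond of the ring on the right. Neither N7 nor N6 carries a formal charge in this molecule.

By reaction energy is meant the difference between the separate, relaxed molecules of the two sides; both levels are run on one set of geometries, from B3LYP-D3(BJ)/def2-SVP; electronic energies in the gas phase are used throughout. This step's reaction energy reads -61.7 kcal/mol at B3LYP-D3(BJ)/def2-SVP and -53.0 kcal/mol at B3LYP-D3(BJ)/def2-TZVP: a shift of +8.7 kcal/mol. In this class, with 448 steps counted, the median shift is +9.2 kcal/mol and eight of ten fall between +8.2 kcal/mol and +10.2 kcal/mol; this step is among those counted and lies inside that span. As to a further step of the class, the reaction energy at B3LYP-D3(BJ)/def2-TZVP is estimated as the one at B3LYP-D3(BJ)/def2-SVP plus 9.2 kcal/mol, with a margin of 1.0 kcal/mol, as far as that span reaches from the median; the margin tells how well the one level can stand in for the other in this class, not how accurate either is. Worked on this step, -61.7 kcal/mol plus 9.2 kcal/mol makes -52.5 kcal/mol, where B3LYP-D3(BJ)/def2-TZVP gives -53.0 kcal/mol; the difference, 0.5 kcal/mol, is inside the margin; without the median shift the two values lie 8.7 kcal/mol apart.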